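What barrier does the step `[CH:5]#[N+:9][O-:2].C1C[C:3](=[O:4])C1>>C1C[C:3]2(C1)[O:2][N:9]=[CH:5][O:4]2` have, where does it stand among its like, and what is to be allowed for on a next step of its class? C5 of the nitrile oxide `[CH:5]#[N+:9][O-:2]` bears a hydrogen and is triply bonded to N9, which carries the formal positive charge, while O2 on N9 carries the formal negative charge; C3 of cyclobutanone `[O:4]=[C:3]1CCC1` is the carbonyl carbon, set between two methylene groups in a ring of four carbons, and O4 is its oxygen. The step drawn here, read from left to right, is a 1,3-dipolar cycloaddition of a nitrile oxide to a carbonyl group. Two bonds form: C5-O4 joins the nitrile oxide carbon to the carbonyl oxygen, and O2-C3 joins the oxygen on N9 to the carbonyl carbon. O4-C3 drops to a single bond, and C5-N9 drops to a double bond. The product `[CH:5]1=[N:9][O:2][C:3]2(CCC2)[O:4]1` has a new ring, spiro-joined to the cyclobutane ring at C3, which now bears both O2 and O4. The geometries come from B3LYP-D3(BJ)/def2-SVP; the barriers, electronic energies in the gas phase, count from the separated molecules. 14.4 kcal/mol at B3LYP-D3(BJ)/def2-SVP, 16.8 kcal/mol at B3LYP-D3(BJ)/def2-TZVP: this step's barrier moves by +2.4 kcal/mol between the two. The class's own record, 69 steps computed alike: a median move of +2.7 kcal/mol, eight of ten from +1.6 kcal/mol to +3.6 kcal/mol: this step lies inside that span. For a next step computed alike expect the barrier at B3LYP-D3(BJ)/def2-TZVP within 1.1 kcal/mol of its barrier at B3LYP-D3(BJ)/def2-SVP plus the class's median: eight of ten or more of the counted steps lay inside. With nothing added this step's barriers at B3LYP-D3(BJ)/def2-SVP and at B3LYP-D3(BJ)/def2-TZVP lie 2.4 kcal/mol apart; adding the median gives 17.1 kcal/mol and leaves 0.3 kcal/mol: within the allowance. This step is itself among the 69 steps counted.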